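Bonds to make and bonds to weaken, by their atom labels, come straight off the drawing: `c1ccc([CH:2]=[N+:3]=[N-:9])cc1.CN(C)[C:7]#[N:1]>>CN(C)[C:7]1=[N:1][N:9]=[N:3][C@H:2]1c1ccccc1`. The step drawn here, read from left to right, is a 1,3-dipolar cycloaddition of a diazo compound to a nitrile.

Take the diazo compound, `c1ccc([CH:2]=[N+:3]=[N-:9])cc1`. Its chain runs C2, N3, N9, with C2 at one end, N9 at the other and N3 in the middle. C2 carries one hydrogen and a phenyl ring, and it is double-bonded to N3. N3 bears the formal plus charge and N9 the formal minus charge, and N9 has nothing else attached to it. The other molecule is the nitrile `CN(C)[C:7]#[N:1]`. Its C7 is triply bonded to N1 and also holds a dimethylamino group through that group's nitrogen. N1 is the bare end of the triple bond, with no other substituent.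

C2 of the diazo compound has to bond to C7 of the nitrile, and N9 has to bond to N1, so each end of the chain bonds to one atom of the triple bond. Two bonds form: C2-C7 and N9-N1. No bond in either molecule breaks outright. C2-N3 drops to a single bond. C7-N1 is triple on the left of the arrow and double on the right. N9-N3 is drawn double on both sides of the arrow, and the formal charges on N3 and N9 are gone in the drawn product.

What is new in the product is a five-membered ring closed by C2-C7 and N9-N1. C2 now bears four single bonds, to hydrogen, the phenyl ring, N3 and C7, and is drawn as a stereocentre, while the dimethylamino group stays on C7.

Both barriers count from the separated molecules, at B3LYP-D3(BJ)/def2-SVP in the gas phase, with geometries and harmonic frequencies of that level; in this class two molecules meet at the saddle point. Vibrations keep half a quantum each even at absolute zero: the zero-point energy; its change on the way to the saddle point goes into the barrier. In electronic energy 19.7 kcal/mol, with zero-point energy 21.0 kcal/mol: this reaction's correction comes to +1.3 kcal/mol. Four in five of 47 counted reactions of the class show a correction from +0.9 kcal/mol to +1.8 kcal/mol, median +1.4 kcal/mol. For a further reaction of the class: its electronic barrier plus 1.4 kcal/mol, margin 0.5 kcal/mol: enough in at least four of five counted reactions. This reaction's own sum, 21.1 kcal/mol, misses the computed 21.0 kcal/mol by 0.1 kcal/mol: inside the margin.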